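`CC/[CH:8]=[N+:9](/C)[CH2-:3].C/[CH:7]=[CH:4]/C`

The forecaster thought of the unsubstituted, negatively charged end C3 on seeing this reaction: `CC/[CH:8]=[N+:9](/C)[CH2-:3].C/[CH:7]=[CH:4]/C>>CC[C@H:8]1[N:9](C)[CH2:3][C@@H:4](C)[C@@H:7]1C`.

As drawn, from left to right, this step is a 1,3-dipolar cycloaddition of an azomethine ylide to an alkene.

Partner A is `[CH2-:3]/[N+:9](C)=[CH:8]\CC`, which bears C3, C8 and N9, and partner B is `C/[CH:7]=[CH:4]/C`, which bears C4 and C7.

I read the drawing before anything else. In partner A, N9 stands between C3 and C8. C8 bears an ethyl group and N9 bears a methyl group. In partner B, C4 and C7 are joined by the double bond, and each bears a methyl group. The new bonds are C8-C7 and C3-C4. C7-C4 drops to a single bond. C8-N9 drops to a single bond. The drawn product has a ring of five atoms: C3, N9, C8, C7 and C4.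

Now I follow the forecast, one step at a time. The forecaster reasoned that C3 should carry more of the negative charge. It reasoned that C3 should be the better nucleophile. The forecaster expected C3-C4 to be the more advanced bond. It expected C8-C7 to lag because the ethyl group on C8 would meet the methyl group on C7. The forecaster thought the gap between the partners should be small. It expected no electronic help from an alkene with only alkyl groups. It expected some added cost at C4 and C7. It guessed one figure for the barrier from these points. The forecaster concluded that a strongly exothermic ring closure should give an early transition state. It pictured the forming bonds still long there. It guessed one length for each, with C3-C4 the shorter.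

I have the list. Now the calculation.

Is this a true saddle point? The optimised structure has a single imaginary frequency of 317i cm-1. What moves in that mode? C8-C7 makes up 47% of the stretching of the two forming bonds in the imaginary mode, and C3-C4 makes up 53% of the stretching of the two forming bonds in the imaginary mode.

I take the lengths one at a time. The transition state has C8-C7 measuring 2.44 Å at the transition state. The forecast of 2.38 Å for C8-C7 came out 0.06 Å too short, which counts as a hit. Then the other new bond. The same structure has C3-C4 measuring 2.49 Å. The forecast of 2.20 Å for C3-C4 came out 0.29 Å too short. For scale, I go to the end of the path. The ring there has C8-C7 measuring 1.55 Å at the product end of the path and C3-C4 measuring 1.53 Å.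

How far have the bonds come? I need a measure. The bond orders are of Wiberg's kind, in the IAO basis and the charges are IAO charges, at B3LYP-D3(BJ)/def2-SVP. At the transition state I read C8-C7 with a bond order of 0.26 at the transition state and C3-C4 with a bond order of 0.26. In the old framework I read C8-N9 with a bond order of 1.30, C3-N9 with a bond order of 1.31 and C7-C4 with a bond order of 1.63. The two forming bonds have made 26% of their change in bond order on average. The blind forecast that the transition state would be early holds: the transition state is early.

What about charge? Partner A has given up 0.12 e of charge at the transition state, and partner B has taken up 0.12 e of charge at the transition state.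

Now the energies. Unless something else is named, barriers are counted from the separated molecules and given in electronic energy, in the gas phase, at ωB97X-D/def2-TZVP//B3LYP-D3(BJ)/def2-SVP. What does it cost to bend the partners into shape? The electronic distortion energy of partner A at B3LYP-D3(BJ)/def2-SVP in the gas phase, 8.8 kcal/mol, is larger than that of partner B, 6.8 kcal/mol. Against that stands an electronic interaction energy of -14.4 kcal/mol between the two distorted partners at the transition state at B3LYP-D3(BJ)/def2-SVP in the gas phase. Across the whole step I find a -69.1 kcal/mol reaction energy in electronic energy between the separate, relaxed molecules of the two sides at ωB97X-D/def2-TZVP//B3LYP-D3(BJ)/def2-SVP in the gas phase.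

And the climb itself? The barrier in electronic energy above the separated molecules in the gas phase, always with the saddle point and the minima on both sides as optimised at B3LYP-D3(BJ)/def2-SVP, comes to 5.2 kcal/mol at M06-2X/def2-TZVP, 3.8 kcal/mol at PBE0-D3(BJ)/def2-TZVP, 5.0 kcal/mol at ωB97M-V/def2-TZVP and 5.9 kcal/mol at ωB97X-D/def2-TZVP. The blind forecast of 11.0 kcal/mol for the barrier in electronic energy above the separated molecules at ωB97X-D/def2-TZVP//B3LYP-D3(BJ)/def2-SVP in the gas phase came out 5.1 kcal/mol too high.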